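A: Start with what is drawn. The reactant is `N/[C:8]([CH:5]=[CH2:7])=[CH:9]\O`. C8 carries the amino group, C9 carries the hydroxy group, C7 is an unsubstituted methylene end, and C5 bears one hydrogen.

B: And the chain runs C7, C5, C8, C9, with the double bonds drawn at the two outer positions?

A: Yes. The product is `N[C:8]1=[CH:5][CH2:7][CH:9]1O`, a carbocycle of four atoms. C9-C7 forms. C8-C9 drops to a single bond, C5-C7 drops to a single bond, and C8-C5 rises to a double bond.

B: So the two donors end up on neighbouring ring carbons. What would one anticipate from that alone?

A: The forecaster reasoned that the electrons shift in a single cyclic motion with no resting place on the way, so the path should run as one smooth stage. It reasoned that the small unsaturated ring is costly to make. The forecaster thought that the amino and hydroxy groups stabilise the open chain over the ring. The closure was therefore expected to cost energy overall, and the transition state should then sit late, near the ring.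

B: And the height?

A: The forecaster argued that the barrier should combine the intrinsic cost of opening such a ring with the penalty of forming it, and that the two groups should trim it somewhat.

B: Then let us walk the path. We need conventions before any value is quoted.

A: For bonding, by bond order is meant the Wiberg bond order in the IAO basis, by charge the IAO charge. For the energetics, energies are given in electronic energy at B3LYP-D3(BJ)/def2-SVP in the gas phase, unless something else is named, and a barrier is counted from the minimum at the reactant end of the path.

B: The bond to watch is the new one between the chain ends. Where do C9 and C7 stand in the middle of the stretch?

A: In the calculation, at 50% of the stretch of the path in which the bonds change the electronic energy at B3LYP-D3(BJ)/def2-SVP in the gas phase is 35.6 kcal/mol above the minimum at the reactant end of the path, with C9-C7 at 2.19 Å (bond order 0.48).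

B: Where does the saddle point lie relative to that?

A: Close by: the transition state lies at 54% of the stretch of the path in which the bonds change. As for its placement, the blind forecast that the transition state would be late does not hold: judged by how far the bond changes have come, the transition state is central.

B: How high is the top?

A: The path's own level yields a 36.0 kcal/mol barrier in electronic energy above the minimum at the reactant end of the path at B3LYP-D3(BJ)/def2-SVP in the gas phase. A single-point refinement on the same geometry returns a 35.4 kcal/mol barrier in electronic energy above the minimum at the reactant end of the path at ωB97M-V/def2-TZVP//B3LYP-D3(BJ)/def2-SVP in the gas phase.

B: And the estimate of the height?

A: The blind forecast of 41.0 kcal/mol for the barrier in electronic energy above the minimum at the reactant end of the path at B3LYP-D3(BJ)/def2-SVP in the gas phase was 5.0 kcal/mol too high.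

B: Past the top, I would look again at the distance between the ring-closing carbons, and at the energy where the bond changes are all but over.

A: Near the product end, at 99% of the stretch of the path in which the bonds change the electronic energy at B3LYP-D3(BJ)/def2-SVP in the gas phase is 18.1 kcal/mol above the minimum at the reactant end of the path, with C9-C7 at 1.67 Å (bond order 0.91).

B: Is there any break in the course between these points, any second episode?

A: On the profile's form, the blind forecast that the path would run in one stage holds: the path runs in one stage.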